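In the reaction `C=[C:6]1N[NH:5][CH2:2][O:1]1>>[O:1]=[CH2:2].C=[C:6]1N[NH:5]1`, N5-C6 forms, C6-O1 breaks and C2-N5 breaks. A carbon-nitrogen bond forms, a carbon-nitrogen bond breaks, a carbon-oxygen bond breaks and a carbon-oxygen single bond becomes a double bond: this step and the other members of its class, steps that start from one molecule, taken from two public data sets and computed anew, share this pattern of bonds. The sorting looks at the changing bonds and at which of them share an atom, at nothing beyond in the molecule; the members hold up to 10 non-hydrogen atoms. The reactant `C=[C:6]1N[NH:5][CH2:2][O:1]1` is a neutral five-membered ring built from O1, C2, N5, C6 and a second nitrogen that carries no label and stands between N5 and C6. O1 is the ring oxygen, joined by single bonds to C2 and C6. C2 is a methylene carbon, bearing two hydrogens and lying between O1 and N5. N5 bears one hydrogen, as does the unlabelled nitrogen. C6 carries a double bond to a methylene carbon outside the ring. At the saddle point O1, C2, N5 and C6 form a ring of four atoms. C2-O1 rises to a double bond, and the step gives two molecules. One is `C=[C:6]1N[NH:5]1`, in which the new N5-C6 bond closes a three-membered ring of N5, C6 and the unlabelled nitrogen. The other is formaldehyde, `[CH2:2]=[O:1]`, in which C2 bears two hydrogens and O1 is a terminal oxygen. Both barriers count from the minimum at the reactant end of the path, at B3LYP-D3(BJ)/def2-SVP in the gas phase, with geometries and harmonic frequencies of that level; in this class one molecule passes through the saddle point. No vibration is ever at rest; what all of them keep at absolute zero is the zero-point energy, and its change enters the barrier. This step's barrier is 75.7 kcal/mol in electronic energy and 72.4 kcal/mol with zero-point energy: a correction of -3.3 kcal/mol. In the 123 steps counted for this class the median correction is -1.9 kcal/mol, four in five from -2.9 kcal/mol to -1.2 kcal/mol; this step's correction lies under that range. With 1.9 kcal/mol taken off, the electronic barrier met the barrier with zero-point energy within 1.0 kcal/mol in at least four of five counted steps; the same serves for a further step of the class. 75.7 kcal/mol less 1.9 kcal/mol leaves 73.8 kcal/mol; computed: 72.4 kcal/mol; the gap, 1.4 kcal/mol, lies outside the margin.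

How often such an estimate holds was counted on some computed cases of the class; for further cases it may hold less often.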